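The bonds to be made and broken carry their atom labels in the reaction as drawn: `FC(F)(F)[C:3]1=[CH:1][CH2:7][N:9]=[N:5][C@@H:6]1c1ccccc1>>FC(F)(F)/[C:3]([CH:1]=[CH2:7])=[CH:6]/c1ccccc1.[N:9]#[N:5]`. As drawn, from left to right, this step is a retro-Diels-Alder loss of dinitrogen from a 3,6-dihydropyridazine to a diene.

The reactant `FC(F)(F)[C:3]1=[CH:1][CH2:7][N:9]=[N:5][C@@H:6]1c1ccccc1` is a six-membered ring of four carbons and two nitrogens, read round as C3, C1, C7, N9, N5, C6. It holds two double bonds, C1-C3 between two carbons and N5-N9 between the two nitrogens. C3 carries the trifluoromethyl group and no hydrogen. C1 carries one hydrogen. C7 is a methylene carbon, bonded to C1 and N9. C6 is the stereocentre of the ring: it carries one hydrogen and a phenyl group, and it is bonded to C3 and N5. The nitrogens carry no hydrogen, and each is held to the carbon part of the ring by one single bond.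

Those two single bonds are the ones to break: C7-N9 and C6-N5. The four carbons C7, C1, C3 and C6 stay connected as a chain, and the phenyl ring and the trifluoromethyl group keep all their bonds. Every other change is a change of order between atoms that are already joined. N5-N9 rises to a triple bond, which gives dinitrogen, `N#N`. The carbon chain becomes the open diene `[CH2:7]=[CH:1]/[C:3](=[CH:6]\c1ccccc1)C(F)(F)F`: C7-C1 rises to a double bond with C7 as a methylene end, C3-C6 rises to a double bond, C1-C3 drops to a single bond between the two, and C6 is no longer a stereocentre.

Both barriers count from the reactant at its lowest located minimum, at B3LYP-D3(BJ)/def2-SVP in the gas phase, with geometries and harmonic frequencies of that level; in this class one molecule passes through the saddle point. Vibrations keep half a quantum each even at absolute zero: the zero-point energy; its change on the way to the saddle point goes into the barrier. This reaction's barrier: 9.4 kcal/mol in electronic energy, 7.4 kcal/mol with zero-point energy; the correction is -2.0 kcal/mol. Over 337 counted reactions of the class: a median of -1.8 kcal/mol, -2.0 kcal/mol to -1.6 kcal/mol for four in five. Among these reactions a correction of -1.8 kcal/mol brought the electronic barrier to the one with zero-point energy, within a margin of 0.2 kcal/mol, in at least four cases in five. Here: 9.4 kcal/mol less 1.8 kcal/mol leaves 7.6 kcal/mol, against 7.4 kcal/mol computed: 0.2 kcal/mol apart, inside the margin.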